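Student: In `c1ccc([N+:7](=[CH2:6])[O-:3])cc1.Fc1cccc([C:8]#[CH:1])c1>>Fc1cccc([C:8]2=[CH:1][O:3][N:7](c3ccccc3)[CH2:6]2)c1`, which bonds change, and how does the reaction get from the left side to the right?

Tutor: Two bonds have to form, C6-C8 and O3-C1. In the drawing, C6-N7 drops to a single bond, and C8-C1 drops to a double bond. Now read the labels off the structures, and take your time over them. C6 is the methylene carbon, double-bonded to N7. N7 carries the phenyl group and O3, with a formal plus charge on N7 and a formal minus charge on O3. In the other molecule, C1 is the terminal alkyne carbon with its hydrogen, and C8 is the alkyne carbon that carries the fluorophenyl group. The carbon end of the first molecule joins the substituted alkyne carbon, and the oxygen end joins the terminal one. The product as drawn holds a five-membered ring. Three of its atoms, C6, N7 and O3, come from the first molecule, and two, C1 and C8, come from the second. That ring carries the phenyl group on N7 and the fluorophenyl group on C8. Every distance below goes by these labels.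

The step drawn here, read from left to right, is a 1,3-dipolar cycloaddition of a nitrone to an alkyne.

Now we can walk along the path, once we have agreed on what the numbers mean. What follows is electronic energy at B3LYP-D3(BJ)/def2-SVP in the gas phase, with each barrier counted from the complex of the two partners, wherever nothing else is named. By bond order is meant the Wiberg bond order in the IAO basis.

Put your eye on C6 and C8, and on O3 and C1. At 1% of the stretch of the path in which the bonds change, the electronic energy at B3LYP-D3(BJ)/def2-SVP in the gas phase is 7.1 kcal/mol above the complex of the two partners, with C6-C8 at 2.77 Å (bond order 0.04), O3-C1 at 2.49 Å (0.07).

Where does the transition state lie on this stretch? 40% of the stretch of the path in which the bonds change lies before the transition state. And how far have the bond changes come there? Judged by how far the bond changes have come at the transition state, 30% on average (under 40% early, over 60% late), the transition state is early; the per cent of the stretch says where it lies on the way, which is another measure. How high is it? The calculation gives a 14.9 kcal/mol barrier at B3LYP-D3(BJ)/def2-SVP in the gas phase, in electronic energy, above the complex of the two partners. Beside it stands a 17.5 kcal/mol barrier at ωB97M-V/def2-TZVP//B3LYP-D3(BJ)/def2-SVP in the gas phase, in electronic energy, above the complex of the two partners.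

Do C6-C8 and O3-C1 change one after the other, or in the same stretch of the path? Along the path C6-C8 and O3-C1 change together. And at the transition state, which of the two has come further? O3-C1 and C6-C8 are about equally far along at the transition state. The path runs in one stage. By what point has each of them made half of its change? C6-C8 has made half of its change by 54% of the stretch of the path in which the bonds change, and O3-C1 has made half of its change by 54% of that stretch.

Now return to the atoms C6, C8, O3 and C1. At 51% of the stretch of the path in which the bonds change, the electronic energy at B3LYP-D3(BJ)/def2-SVP in the gas phase is 12.9 kcal/mol above the complex of the two partners, with C6-C8 at 2.12 Å (bond order 0.46), O3-C1 at 1.92 Å (0.50).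

The path goes on beyond the point at 51% of that stretch: the energy there is still 59.2 kcal/mol above the minimum at the product end of the path. The step has a -46.3 kcal/mol reaction energy at B3LYP-D3(BJ)/def2-SVP in the gas phase, in electronic energy, between the minima at the two ends of the path.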